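Which bonds have to be made and broken, labelled atom by labelled atom, in `[H]/N=[C:2](/C=O)[O:4][CH:9]=O>>[H]/N=[CH:2]/C=O.O=[C:9]=[O:4]`? A carbon-hydrogen bond forms, a carbon-hydrogen bond breaks, a carbon-oxygen bond breaks and a carbon-oxygen single bond becomes a double bond: this pattern the step shares with the other members of its class, steps that start from one molecule, all from two public data sets, all recomputed alike. In the steps of one class the same bonds change and the same ones share an atom; the members have at most 9 non-hydrogen atoms. By label, C2-H9 is the bond to make, and C9-H9 and C2-O4 are the two to break. O4-C9 rises to a double bond. The starting molecule is a formate ester built on an imine carbon. C2 is that imine carbon: it carries a double bond to a nitrogen bearing one hydrogen, a single bond to an aldehyde carbon, and a single bond to O4. O4 is the ester oxygen and bridges C2 and C9. C9 is the formate carbon: besides O4 it carries H9 and a doubly bonded oxygen. H9 and C2 stand at the two ends of the chain H9, C9, O4, C2. At the saddle point these reacting atoms form a ring of four atoms. The one molecule gives two products. One is an imine aldehyde in which C2 now bears the former H9 in the place of O4. The other is carbon dioxide, with C9 doubly bonded to O4 and to its other oxygen. Gas phase, electronic energies, barriers from the minimum at the reactant end of the path; the geometries come from B3LYP-D3(BJ)/def2-SVP. This step's barrier reads 67.2 kcal/mol at M06-2X/def2-TZVP and 64.4 kcal/mol at ωB97M-V/def2-TZVP, a move by -2.8 kcal/mol. For that change the class's median is -2.3 kcal/mol over 64 steps computed alike; eight of ten lie between -2.9 kcal/mol and -1.5 kcal/mol; this step lies inside that span. Take the barrier at M06-2X/def2-TZVP of a next step computed alike and add the median of its class; the barrier at ωB97M-V/def2-TZVP should lie within 0.8 kcal/mol of that: eight of ten or more of the counted steps lay inside. If nothing is added, this step's barrier at M06-2X/def2-TZVP is 2.8 kcal/mol off the one at ωB97M-V/def2-TZVP; the sum with the median, 64.9 kcal/mol, is 0.5 kcal/mol off, within the allowance. The 64 steps counted include this step.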